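The groups at the reacting atoms can be read from the drawing: `COC(=O)c1cc[c:1](-[c:3]2[n:5][o:6][c:9](=O)[o:8]2)cn1>>COC(=O)c1cc[c:1]([N:5]=[C:3]=[O:8])cn1.O=[C:9]=[O:6]`. The starting molecule is a pyridine with two substituents. One is a methyl ester, and the other is a five-membered ring that holds one nitrogen and two oxygen atoms. C1 is the pyridine carbon that carries this second ring; its two neighbours in the pyridine ring each bear hydrogen, and one of them is bonded to the pyridine nitrogen. The ester group stands on the other carbon bonded to that nitrogen. The second ring runs from C3 through N5, O6, C9 and O8 back to C3. C3 is its point of attachment to the pyridine, N5 is doubly bonded to C3 and singly bonded to O6, and C9 carries a carbonyl oxygen in addition to O6 and O8. In the reaction C1-C3 breaks and C1-N5 forms, moving the attachment to the pyridine from carbon to nitrogen. N5-O6 breaks and C9-O8 breaks, opening the ring at two places. C3-O8 rises to a double bond, and O6-C9 rises to a double bond. The new substituent at C1 is a chain from N5 through C3 to O8, with two double bonds at C3, while C9 departs with O6 and its carbonyl oxygen as carbon dioxide. 50 reactions that we have computed ourselves make up a card (the numbers of one class's reactions, counted together) of this reaction's class: each is, as drawn, a loss of carbon dioxide from a dioxazolone to an isocyanate (the Lossen type); without exception they start from a 1,4,2-dioxazol-5-one whose position 3 bears a pyridin-3-yl ring with a group at its own position 6. At ωB97M-V/def2-TZVP//B3LYP-D3(BJ)/def2-SVP in the gas phase, all energies are electronic; a barrier counts from the minimum at the reactant end of the path. Half of the card's barriers lie under 44.5 kcal/mol, half over it; the middle eight tenths reach from 44.1 kcal/mol to 45.0 kcal/mol. The card's test on itself: each member is left out in turn and given the median of the others; the mean absolute error is 0.3 kcal/mol, and 100% of the estimates lie within two kcal/mol. Without this reaction in the count the card's median, its estimate, is 44.5 kcal/mol. The barrier that the calculation finds for this reaction is 44.9 kcal/mol. Held against the range that eight in ten of the card's barriers fill, this barrier lies at its upper edge, within 0.1 kcal/mol of that end. At 0.4 kcal/mol too low, the estimate's miss is larger than the card's mean error of 0.3 kcal/mol. At the saddle point, in eight of ten of the card's reactions C1-N5 measures between 2.13 Å and 2.16 Å; the card's estimate is 2.15 Å, the calculated length 2.16 Å; in eight of ten of the card's reactions C1-C3 measures between 1.52 Å and 1.53 Å; the card's estimate is 1.52 Å, the calculated length 1.53 Å; in eight of ten of the card's reactions N5-O6 measures between 1.91 Å and 1.95 Å; the card's estimate is 1.93 Å, the calculated length 1.91 Å; in eight of ten of the card's reactions C9-O8 measures between 2.06 Å and 2.20 Å; the card's estimate is 2.13 Å, the calculated length 2.20 Å.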